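I start with the groups on and next to the reacting atoms, and the drawing gives them directly: `CO[c:2]1[cH:9][cH:4]c(=O)o[cH:6]1.C[C:1]#[C:5]C(F)(F)F>>CO[C:2]1=[CH:9][C@H:4]2C(=O)O[C@@H:6]1[C:1](C)=[C:5]2C(F)(F)F`.

As drawn, from left to right, this step is a Diels-Alder reaction of a 2-pyrone with an alkyne.

The pyrone is `CO[c:2]1[cH:9][cH:4]c(=O)o[cH:6]1`. It is a six-membered ring holding one oxygen, with a carbonyl group on the ring carbon beside that oxygen, so the ring is a cyclic ester. The other four ring carbons are the ones to watch. C6 stands directly on the ring oxygen and carries a hydrogen. C2 is its neighbour and carries the methoxy group, the one substituent on the pyrone apart from the carbonyl oxygen. C9 carries a hydrogen and sits between C2 and C4. C4 carries a hydrogen too, and its other ring neighbour is the carbonyl carbon.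

The alkyne is `C[C:1]#[C:5]C(F)(F)F`. Its two triple-bonded carbons are C1 and C5. C1 bears a methyl group and C5 a trifluoromethyl group, so each alkyne carbon carries a different group and neither carries a hydrogen.

Now the bonds. C4-C5 forms, joining the carbon beside the carbonyl to the carbon with the trifluoromethyl group. C6-C1 forms, joining the carbon on the ring oxygen to the carbon with the methyl group. Those are the two new bonds, and as drawn nothing breaks. The remaining changes are shifts of bond order. C9-C2 rises to a double bond, with the methoxy group on C2. C4-C9 drops to a single bond. C2-C6 drops to a single bond. C5-C1 drops from a triple bond to a double bond, and that double bond keeps the methyl group and the trifluoromethyl group.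

The product is `CO[C:2]1=[CH:9][C@H:4]2C(=O)O[C@@H:6]1[C:1](C)=[C:5]2C(F)(F)F`. C4 and C6 are now bridgeheads, each with its hydrogen, and three bridges of two atoms each link them: C9 and C2 in one, C5 and C1 in another, and the carbonyl carbon and ring oxygen of the ester in the third. The ester link stays in place through the step.

Counted from the complex of the two partners, the energies are electronic, at B3LYP-D3(BJ)/def2-SVP in the gas phase; how far a bond has come is measured by the share made of its change in Wiberg bond order from end to end of the path. The step has a barrier of 22.0 kcal/mol and a reaction energy of -39.0 kcal/mol. The saddle point has C4-C5 at 2.33 Å (bond order 0.26) and C6-C1 at 2.24 Å (bond order 0.31). There the two forming bonds have come 29% of their way on the mean; in its class, 157 steps computed alike, the median is 33% and eight of ten lie between 31% and 35%: this step lies under the lower end of that span. Of these steps the half with a reaction energy of -31.9 kcal/mol or under has its saddle points at a median of 32%, the other half at 34%: in this class the bonds have come less far at the saddle points of the more downhill steps; this step is of the more downhill half. The 154 classes computed alike, cut in three by their median reaction energies: in the most downhill third (-108.0 kcal/mol to -35.0 kcal/mol) the classes' saddle points lie at a median of 26%, in the middle third at 39%, in the third at the uphill end (-10.0 kcal/mol to +38.3 kcal/mol) at 51%; this step's class, at -31.9 kcal/mol, is of the middle third; for related steps textbooks know this direction, the more downhill the earlier the saddle point, as the Hammond postulate. Within 2 points of the median of this step's class: there lie eight of ten or more of its steps, and so much a next step of the class has to allow for; less far the more downhill that next step is.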